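`C/[C:4](C1CC1)=[S+:8]\[O-:1].CC(=O)[C:3]#[CH:2]`

As drawn, C4 of `C/[C:4](C1CC1)=[S+:8]\[O-:1]` carries a methyl group and a cyclopropyl ring and is joined by a double bond to S8. S8 bears a positive formal charge and carries O1, which bears a negative formal charge, so the chain C4, S8, O1 has its carbon at one end and its oxygen at the other. Across the double bond, O1 is drawn cis to the methyl group and trans to the cyclopropyl ring. The partner, `CC(=O)[C:3]#[CH:2]`, is a terminal alkyne and a methyl ketone: C2 holds one hydrogen, and C3 holds an acetyl group, whose carbonyl carbon stands directly next to the triple bond.

The whole change is drawn as `C/[C:4](C1CC1)=[S+:8]\[O-:1].CC(=O)[C:3]#[CH:2]>>CC(=O)[C:3]1=[CH:2][O:1][S:8][C@:4]1(C)C1CC1`. Two bonds form in the same step: C4-C3 links the carbon end of the chain to the acetyl-bearing alkyne carbon, and O1-C2 links the oxygen end to the hydrogen-bearing alkyne carbon. C4-S8 drops to a single bond, and C3-C2 drops to a double bond. S8 and O1 stay joined, and the two formal charges are gone from the drawing of the product. At the transition state, the reacting atoms form a ring of five atoms.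

The product is `CC(=O)[C:3]1=[CH:2][O:1][S:8][C@:4]1(C)C1CC1`. Its new five-membered ring runs from O1 through S8, C4 and C3 to C2 and back to O1. C4 is now a stereocentre, drawn with one configuration, and bears the methyl group, the cyclopropyl ring, S8 and C3. The acetyl group stays on C3, at one end of the ring double bond, while C2, at the other end, keeps its hydrogen and carries O1.

This reaction's class has a card, which rests on 33 reactions of our own computing; each is, as drawn, a 1,3-dipolar cycloaddition of a sulfine (a thiocarbonyl oxide) to an alkyne, and has a path that joins its two ends; all of them are computed here along the path that bonds the substituted carbon of the alkyne to the carbon end of the dipole, and vary in the group trans to the oxygen on the thiocarbonyl S-oxide's methyl-bearing carbon and in the group on the triple bond. Energies are electronic energies at ωB97M-V/def2-TZVP//B3LYP-D3(BJ)/def2-SVP in the gas phase; a barrier counts from the separated molecules. Eight of ten barriers of the card lie between 17.0 kcal/mol and 23.7 kcal/mol; the median is 19.5 kcal/mol. The card's test on itself: each member is left out in turn and given the median of the others; the mean absolute error is 1.9 kcal/mol, and 64% of the estimates lie within two kcal/mol. This reaction's own estimate, made without it, is 19.5 kcal/mol. Its calculated barrier is 16.9 kcal/mol. This barrier lies at the lower edge of the span in which eight of ten of the card's barriers lie. The estimate missed by 2.6 kcal/mol, too high; that is larger than the card's mean error of 1.9 kcal/mol. At the saddle point, for C4-C3 eight of ten of the card's reactions have 2.32 Å to 2.54 Å, the card estimates 2.41 Å, and the calculation gives 2.79 Å; for O1-C2 eight of ten of the card's reactions have 1.90 Å to 2.04 Å, the card estimates 1.98 Å, and the calculation gives 1.74 Å. By how far its bonds have changed, this is an early transition state.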